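What happens along the path when this chain closes to a ring?

The drawing answers a good deal of that on its own, so let us read it atom by atom. Take the reaction as drawn: `CO/[C:6](=[N:5]\C)[N-:4][N+:1]#[C:3]c1cccc(C#N)c1>>CO[c:6]1[n:5](C)[c:3](-c2cccc(C#N)c2)[n:1][n:4]1`

Start at C3. It carries a phenyl ring, and that ring has a cyano group in the meta position. C3 is drawn with a triple bond to N1, which bears the formal positive charge. Next along the chain comes N4, with the formal negative charge. Then comes C6, which carries a methoxy group and is drawn with a double bond to N5. N5 carries a methyl group. So the chain runs C3, N1, N4, C6, N5, and its two ends are C3 and N5.

The step drawn here, read from left to right, is a ring closure of an N-imidoyl nitrile imine to a 4H-1,2,4-triazole.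

The product holds a ring of five atoms. On the right of the arrow C3 and N5 are joined: C3-N5 forms, and it is the one bond drawn as new. The phenyl ring stays on C3, the methyl group on N5 and the methoxy group on C6. The cyano group appears unchanged on both sides of the arrow. Both formal charges are gone in the product as drawn. The ring also contains C3-N1, N4-C6 and C6-N5.

Now to the calculation, with two conventions to settle. Unless something else is named, an energy here is an electronic energy at B3LYP-D3(BJ)/def2-SVP in the gas phase and a barrier is counted from the minimum at the reactant end of the path. The bond orders are of Wiberg's kind, in the IAO basis. Along the path the bonds change in one stage.

Where does the transition state lie? The transition state is reached at 17% of the stretch of the path in which the bonds change.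

How high is the barrier? The climb comes out as a barrier of 5.5 kcal/mol in electronic energy above the minimum at the reactant end of the path at B3LYP-D3(BJ)/def2-SVP in the gas phase. Beside it stands a barrier of 4.6 kcal/mol in electronic energy above the minimum at the reactant end of the path at ωB97M-V/def2-TZVP//B3LYP-D3(BJ)/def2-SVP in the gas phase.

How far has C3-N5 come at the transition state? At the transition state the forming bond stands at 12% of its change in bond order; under 40% counts as early and over 60% as late, so it is early; the per cent of the stretch measures something else, the place on the way.

Now keep your eye on C3 and N5. Once 25% of the stretch of the path in which the bonds change lies behind, the electronic energy at B3LYP-D3(BJ)/def2-SVP in the gas phase has come to 5.3 kcal/mol above the minimum at the reactant end of the path; C3-N5 measures 2.37 Å (bond order 0.24).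

At what place in the stretch does C3-N5 stand half changed? C3-N5 is half changed at 55% of the stretch of the path in which the bonds change.

Stay with C3 and N5. Once 74% of the stretch of the path in which the bonds change lies behind, the electronic energy at B3LYP-D3(BJ)/def2-SVP in the gas phase has come to 15.7 kcal/mol below the minimum at the reactant end of the path; C3-N5 measures 1.74 Å (bond order 0.87).

From the point at 74% of that stretch the energy has 36.0 kcal/mol yet to fall to the minimum at the product end of the path. The calculation gives a reaction energy of -51.7 kcal/mol in electronic energy between the minima at the two ends of the path at B3LYP-D3(BJ)/def2-SVP in the gas phase. B3LYP-D3(BJ)/def2-SVP puts this step's reaction energy too high: on the same geometries ωB97M-V/def2-TZVP gives -59.5 kcal/mol.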